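Two bonds have to break in `O=[S@:6]1[CH2:7][CH:4]=[CH:3][C@@H:1](c2ccccc2F)[O:8]1>>O=[S:6]=[O:8].Fc1ccccc1/[CH:1]=[CH:3]\[CH:4]=[CH2:7]`: C7-S6 and C1-O8. The drawn reactant is a six-membered ring of S6, C7, C4, C3, C1 and O8, with the ortho-fluorophenyl group on C1 and a further oxygen on S6. The remaining ring bonds change around these two breaks: C7-C4 rises to a double bond, C3-C1 rises to a double bond, and C4-C3 drops to a single bond. O8-S6 also rises to a double bond. The ring atoms leave as two molecules, one holding S6 and O8, the other a chain of four carbons from C1 to C7 that carries the aryl group.

As drawn, from left to right, this step is a retro-hetero-Diels-Alder loss of sulfur dioxide from a sultine to a diene.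

How high is the saddle point between these two ends? How much does that height depend on the kind of energy quoted, and on the level of theory applied to fixed geometries? And where does the path end?

Any answer needs a convention. Unless something else is named, an energy here is an electronic energy at ωB97M-V/def2-TZVP on geometries from B3LYP-D3(BJ)/def2-SVP in the gas phase, and a barrier is counted from the reactant at its lowest located minimum. This step's numbers are for its exo transition state. The calculation gives the step a barrier of 28.4 kcal/mol in electronic energy above the reactant at its lowest located minimum at ωB97M-V/def2-TZVP//B3LYP-D3(BJ)/def2-SVP in the gas phase. This bare electronic energy is the starting point for the other kinds of energy at the same saddle point. With zero-point energy, the step has a barrier of 26.6 kcal/mol in electronic energy with zero-point energy above the reactant at its lowest located minimum at ωB97M-V/def2-TZVP//B3LYP-D3(BJ)/def2-SVP in the gas phase. Thermal terms bring in the enthalpy, and the step then shows a barrier of 26.7 kcal/mol in enthalpy above the reactant at its lowest located minimum at ωB97M-V/def2-TZVP//B3LYP-D3(BJ)/def2-SVP in the gas phase. Entropy enters next, and the same saddle point carries a barrier of 27.2 kcal/mol in free energy (harmonic, 1 atm) above the reactant at its lowest located minimum at ωB97M-V/def2-TZVP//B3LYP-D3(BJ)/def2-SVP in the gas phase. The molar standard state gives a barrier of 27.2 kcal/mol in free energy (harmonic, 1 M) above the reactant at its lowest located minimum at ωB97M-V/def2-TZVP//B3LYP-D3(BJ)/def2-SVP in the gas phase.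

In the treatment of low modes after Grimme, the entropy of each vibration lies between that of a harmonic oscillator and that of a free rotor, the softer the vibration the closer to the rotor, while zero-point energy and enthalpy stay harmonic. Treated in this way, the step has a barrier of 26.9 kcal/mol in free energy (low modes after Grimme, 1 atm) above the reactant at its lowest located minimum at ωB97M-V/def2-TZVP//B3LYP-D3(BJ)/def2-SVP in the gas phase. The molar standard state then gives a barrier of 26.9 kcal/mol in free energy (low modes after Grimme, 1 M) above the reactant at its lowest located minimum at ωB97M-V/def2-TZVP//B3LYP-D3(BJ)/def2-SVP in the gas phase.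

The kind of energy can now be held fixed and the level varied. On the geometries optimised at B3LYP-D3(BJ)/def2-SVP, the saddle point's and those of the minima on both sides, the barrier in electronic energy above the reactant at its lowest located minimum in the gas phase comes to 22.4 kcal/mol at B3LYP-D3(BJ)/def2-SVP, 23.1 kcal/mol at B3LYP/6-31G(d), 18.4 kcal/mol at B3LYP-D3(BJ)/def2-TZVP, 24.5 kcal/mol at PBE0-D3(BJ)/def2-TZVP and 28.4 kcal/mol at ωB97M-V/def2-TZVP. Each of these can be set against the level of the geometries themselves. On that comparison, going from B3LYP-D3(BJ)/def2-SVP to B3LYP/6-31G(d)//B3LYP-D3(BJ)/def2-SVP, in electronic energy in the gas phase, moves the barrier, counted from the reactant at its lowest located minimum, by 0.7 kcal/mol, which counts as about the same. Likewise, going from B3LYP-D3(BJ)/def2-SVP to B3LYP-D3(BJ)/def2-TZVP//B3LYP-D3(BJ)/def2-SVP, in electronic energy in the gas phase, lowers the barrier, counted from the reactant at its lowest located minimum, by 4.0 kcal/mol. In the same way, going from B3LYP-D3(BJ)/def2-SVP to PBE0-D3(BJ)/def2-TZVP//B3LYP-D3(BJ)/def2-SVP, in electronic energy in the gas phase, raises the barrier, counted from the reactant at its lowest located minimum, by 2.1 kcal/mol.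

What remains is the other end of the path. The step has a reaction energy in electronic energy between the minima at the two ends of the path at B3LYP-D3(BJ)/def2-SVP in the gas phase that comes to 6.8 kcal/mol. It also has a reaction energy in electronic energy between the minima at the two ends of the path at ωB97M-V/def2-TZVP//B3LYP-D3(BJ)/def2-SVP in the gas phase that comes to 5.1 kcal/mol.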